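Student: How high is the barrier of this step, when one saddle point can be quoted as several different numbers?

Tutor: Look at the drawing before any energy: `CC[c:8]1o[cH:1][cH:5][cH:2]1.C/[N:9]=[CH:7]/c1ccoc1>>CC[C@:8]12O[C@H:1]([CH:5]=[CH:2]1)[C@H:7](c1ccoc1)[N:9]2C`. In the furan ring of the first molecule, C8 carries the ethyl group and C1 a hydrogen, and the ring oxygen joins these two atoms. In the second molecule, N9 carries a methyl group and C7 carries a second furan ring. Two bonds form, C1-C7 and C8-N9. C5-C2 rises to a double bond, while C1-C5, C2-C8 and C7-N9 each drop to a single bond.

As drawn, from left to right, this step is a hetero-Diels-Alder reaction of a diene with a heterodienophile.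

The forecaster reasoned that the furan would have to pay for giving up its ring delocalization. The forecaster expected a further cost from the bridged bicyclic product. The forecaster reasoned that an imine with no activating group on nitrogen would pair poorly with the furan. Those costs should weigh on the barrier. Bond formation should roughly balance them in the reaction energy.

Now for the energies. What follows is electronic energy at ωB97M-V/def2-TZVP on geometries from B3LYP-D3(BJ)/def2-SVP in the gas phase, with each barrier counted from the separated molecules, wherever nothing else is named. For this endo path the calculation gives a 30.7 kcal/mol barrier above the separated molecules, in electronic energy at ωB97M-V/def2-TZVP//B3LYP-D3(BJ)/def2-SVP in the gas phase. As for the climb, the blind forecast of 31.0 kcal/mol for the barrier in electronic energy above the separated molecules at ωB97M-V/def2-TZVP//B3LYP-D3(BJ)/def2-SVP in the gas phase proved 0.3 kcal/mol too high, which counts as a hit.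

Next comes the starting point of the count. Two partners can also start from the complex that they form at the reactant end of the path. Here the calculation shows a 35.9 kcal/mol barrier above the complex of the two partners, in electronic energy at ωB97M-V/def2-TZVP//B3LYP-D3(BJ)/def2-SVP in the gas phase. Counted from the complex of the two partners the barrier in electronic energy at B3LYP-D3(BJ)/def2-SVP in the gas phase is 7.0 kcal/mol higher than counted from the separated molecules. One caution: in a basis of this size each partner borrows the other's basis functions once the two are close, which lowers the complex and the transition state by a few kcal/mol against the separated molecules (basis-set superposition).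

Now keep the geometries and change the method. On the geometries optimised at B3LYP-D3(BJ)/def2-SVP, the saddle point's and those of the minima on both sides, the barrier in electronic energy above the separated molecules in the gas phase comes to 29.2 kcal/mol at B3LYP-D3(BJ)/def2-SVP, 33.7 kcal/mol at B3LYP-D3(BJ)/def2-TZVP, 32.0 kcal/mol at M06-2X/def2-TZVP, 25.4 kcal/mol at PBE0-D3(BJ)/def2-SVP and 30.7 kcal/mol at ωB97M-V/def2-TZVP. Each of the other levels can be set against the level of the geometries. For the larger basis, from B3LYP-D3(BJ)/def2-SVP to B3LYP-D3(BJ)/def2-TZVP//B3LYP-D3(BJ)/def2-SVP the barrier, counted from the separated molecules, rises by 4.5 kcal/mol; both barriers are in electronic energy in the gas phase. In the same comparison, from B3LYP-D3(BJ)/def2-SVP to M06-2X/def2-TZVP//B3LYP-D3(BJ)/def2-SVP the barrier, counted from the separated molecules, rises by 2.8 kcal/mol; both barriers are in electronic energy in the gas phase. Finally, from B3LYP-D3(BJ)/def2-SVP to PBE0-D3(BJ)/def2-SVP//B3LYP-D3(BJ)/def2-SVP the barrier, counted from the separated molecules, falls by 3.8 kcal/mol; both barriers are in electronic energy in the gas phase.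

Where does the step lead? The step ends with a reaction energy that comes to -1.1 kcal/mol between the separate, relaxed molecules of the two sides, in electronic energy at ωB97M-V/def2-TZVP//B3LYP-D3(BJ)/def2-SVP in the gas phase. The blind forecast of -2.0 kcal/mol for the reaction energy in electronic energy between the separate, relaxed molecules of the two sides at ωB97M-V/def2-TZVP//B3LYP-D3(BJ)/def2-SVP in the gas phase proved 0.9 kcal/mol too low, which counts as a hit. The path has a reaction energy that comes to 4.0 kcal/mol between the minima at the two ends of the path, in electronic energy at ωB97M-V/def2-TZVP//B3LYP-D3(BJ)/def2-SVP in the gas phase. The same path shows a reaction energy that comes to 11.0 kcal/mol between the minima at the two ends of the path, in electronic energy at B3LYP-D3(BJ)/def2-SVP in the gas phase.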